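In the step `C[N:4]([SiH3:5])[C:3](OCC#N)=[O:7]>>C/[N:4]=[C:3](\OCC#N)[O:7][SiH3:5]`, the nitrogen N4 bears a methyl group, the silyl group on Si5 and the carbonyl carbon C3. As drawn, from left to right, this step is a 1,3-shift of a silyl group from nitrogen to oxygen. The reactant is a neutral, open-chain carbamate, and neither side of the step as drawn holds a ring or a formal charge. N4 has no hydrogen: its three bonds go to the methyl carbon, to Si5 and to C3. Si5 has three hydrogens and N4 as its four partners. C3 is the centre of the carbamate: it is joined to N4, to O7 by a double bond, and to a second oxygen by a single bond. That second oxygen carries no label and bears a methylene group, which ends in the cyano group. O7 is a terminal oxygen, bonded to C3 alone. N4 and O7 are both neighbours of C3 and have no bond to each other, so C3 stands between the old and the new partner of Si5.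

Four bonds change. Si5-O7 forms and Si5-N4 breaks. N4-C3 rises to a double bond, and C3-O7 drops to a single bond. No bond of the methyl group, the methylene group, the cyano group or the hydrogens on Si5 changes. In the product, `C/[N:4]=[C:3](/[O:7][SiH3:5])OCC#N`, N4 bears the methyl group and the double bond to C3 alone, and C3 bears O7, now with the silyl group, and the second oxygen by single bonds.

B3LYP-D3(BJ)/def2-SVP, gas phase, for energies, geometries and harmonic frequencies alike; in this class one molecule passes through the saddle point, and both barriers count from the reactant at its lowest located minimum. Added here is the change in zero-point energy, the energy that a molecule's vibrations keep even at absolute zero. A correction of -0.4 kcal/mol leads from 22.1 kcal/mol in electronic energy to 21.7 kcal/mol with zero-point energy. In the 104 reactions counted for this class the median correction is -0.5 kcal/mol, four in five from -0.8 kcal/mol to -0.3 kcal/mol. A margin of 0.3 kcal/mol around the electronic barrier less 0.5 kcal/mol took in at least four in five of these reactions: keep it for a further reaction. Here: 21.6 kcal/mol with the median correction, 21.7 kcal/mol by the calculation: 0.1 kcal/mol apart, inside the margin.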